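Look at `C[c:4]1[n:8][n:11][cH:2][n:1][n:3]1.CC(C)(C)[C:7]#[CH:9]>>CC(C)(C)[C:7]1=[CH:9][C@@:4]2(C)[N:8]=[N:11][C@@H:2]1[N:1]=[N:3]2` and name the bonds to be made and broken: C4-C9 and C2-C7 form, and no bond breaks. As drawn, from left to right, this step is a Diels-Alder reaction of an azine with an alkyne. What is the azine? It is `C[c:4]1[n:8][n:11][cH:2][n:1][n:3]1`, a six-membered ring of two carbons and four nitrogens, with the nitrogens in two adjacent pairs, N8 beside N11 and N1 beside N3. C4 carries a methyl group, C2 carries a hydrogen, and these two carbons stand opposite each other in the ring. And the alkyne? It is `[CH:9]#[C:7]C(C)(C)C`, a terminal alkyne: C7 carries a tert-butyl group and bonds to C2, while C9 carries a hydrogen and bonds to C4. What is new in `CC(C)(C)[C:7]1=[CH:9][C@:4]2(C)[N:3]=[N:1][C@H:2]1[N:11]=[N:8]2`? C4 and C2 are now bridgeheads, linked by three two-atom bridges: C9-C7, drawn double, and N8-N11 and N3-N1, each of which rises to a double bond. C4-N3, C4-N8, N1-C2 and N11-C2 each drop to a single bond. C4 now bears its methyl group, C9, N3 and N8; C2 bears its hydrogen, C7, N1 and N11. Barriers from the separated molecules, in electronic energy, in the gas phase, on geometries optimised at B3LYP-D3(BJ)/def2-SVP. 13.6 kcal/mol at B3LYP-D3(BJ)/def2-SVP, 16.4 kcal/mol at B3LYP-D3(BJ)/def2-TZVP: this step's barrier moves by +2.8 kcal/mol between the two. For that change the class's median is +3.0 kcal/mol over 182 steps computed alike; eight of ten lie between +2.5 kcal/mol and +4.0 kcal/mol; this step lies inside that span. Take the barrier at B3LYP-D3(BJ)/def2-SVP of a next step computed alike and add the median of its class; the barrier at B3LYP-D3(BJ)/def2-TZVP should lie within 1.0 kcal/mol of that: in the class itself that held for eight of ten or more of the steps. With no median added, this step's two barriers, 13.6 kcal/mol and 16.4 kcal/mol, are 2.8 kcal/mol apart; after the median is added the sum, 16.6 kcal/mol, stands 0.2 kcal/mol away, within the allowance. The 182 steps counted include this step.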